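`C[Si](C)(C)C[C:8]#[N+:3][N-:6]/[CH:4]=[CH:2]/C`

The chain is open and carries one group at each end. C8 bears a methylene that leads to a trimethylsilyl group, and it is joined to N3 by a triple bond; N3 has the positive charge, and N6 next to it has the negative one. N6 holds the vinyl unit: C4 with one hydrogen, double-bonded to C2, which carries one hydrogen and a methyl group. The whole change is `C[Si](C)(C)C[C:8]#[N+:3][N-:6]/[CH:4]=[CH:2]/C>>C[Si](C)(C)C[C:8]1=[N:3][N:6]=[CH:4][C@H:2]1C`.

As drawn, from left to right, this step is a 1,5-electrocyclisation of an N-vinyl nitrile imine.

Which bonds change as drawn? One new bond closes the ring: C8-C2 forms. N6-C4 rises to a double bond, C4-C2 drops to a single bond, and C8-N3, triple on the left, stands double on the right. The product is a ring of five atoms, with the methyl group and the silylmethyl group on neighbouring ring carbons.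

The drawing leaves three questions open. How high is the barrier on the way to that ring? From which point is it counted? And how far does the number move when the energy comes from another method on the same structures?

Take the height. For this, unless the sentence names something else, read every energy as electronic energy at ωB97M-V/def2-TZVP on geometries from B3LYP-D3(BJ)/def2-SVP in the gas phase and every barrier as measured from the reactant at its lowest located minimum. On that count the step has a 13.5 kcal/mol barrier above the reactant at its lowest located minimum, in electronic energy at ωB97M-V/def2-TZVP//B3LYP-D3(BJ)/def2-SVP in the gas phase.

Now the starting point. One molecule reacts, so the count begins at that molecule and separated partners play no part. Which of its minima serves as the zero? A second zero lies where the path itself begins, and from it the step shows a 12.9 kcal/mol barrier above the minimum at the reactant end of the path, in electronic energy at ωB97M-V/def2-TZVP//B3LYP-D3(BJ)/def2-SVP in the gas phase.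

Next the level. How does the height read when the structures stay and the method changes? Keeping the structures of the saddle point and of the minima on both sides as B3LYP-D3(BJ)/def2-SVP gave them, the barrier in electronic energy above the reactant at its lowest located minimum in the gas phase is 17.1 kcal/mol at B3LYP-D3(BJ)/def2-SVP, 15.8 kcal/mol at B3LYP-D3(BJ)/def2-TZVP, 15.2 kcal/mol at PBE0-D3(BJ)/def2-TZVP, 15.5 kcal/mol at ωB97X-D/6-311+G(d,p) and 13.5 kcal/mol at ωB97M-V/def2-TZVP.

Each of these can be set beside the level that supplied the geometries. In the first pair, set against B3LYP-D3(BJ)/def2-SVP, B3LYP-D3(BJ)/def2-TZVP//B3LYP-D3(BJ)/def2-SVP lowers the barrier, counted from the reactant at its lowest located minimum, by 1.3 kcal/mol; both barriers are in electronic energy in the gas phase. In the second pair, set against B3LYP-D3(BJ)/def2-SVP, PBE0-D3(BJ)/def2-TZVP//B3LYP-D3(BJ)/def2-SVP lowers the barrier, counted from the reactant at its lowest located minimum, by 1.9 kcal/mol; both barriers are in electronic energy in the gas phase. In the third pair, set against B3LYP-D3(BJ)/def2-SVP, ωB97X-D/6-311+G(d,p)//B3LYP-D3(BJ)/def2-SVP lowers the barrier, counted from the reactant at its lowest located minimum, by 1.6 kcal/mol; both barriers are in electronic energy in the gas phase.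

Where does the step lead, once the ring has closed? The step has a reaction energy of -35.2 kcal/mol between the minima at the two ends of the path, in electronic energy at B3LYP-D3(BJ)/def2-SVP in the gas phase. The same step has a reaction energy of -46.9 kcal/mol between the minima at the two ends of the path, in electronic energy at ωB97M-V/def2-TZVP//B3LYP-D3(BJ)/def2-SVP in the gas phase.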